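Have a look at the reactant, `N[C:2](O)([CH:7]=O)[CH3:5]`. You see one carbon, C2, that carries four different groups: an amino group, a hydroxyl group, a methyl group and a formyl group. In this drawing the methyl carbon is C5 and the formyl carbon is C7; call one of the methyl hydrogens H5. What can happen to such a carbon? Two channels are told here, and the first one to write down is channel 2, `N[C:2](O)([CH:7]=O)[CH3:5]>>N[C:2](O)=[CH2:5].O=[CH2:7]`. The other is channel 1, `C[C:2](O)([CH:7]=O)[NH2:9]>>[H]/[N:9]=[C:2](/C)O.O=[CH2:7]`, where the amino nitrogen is N9 and one of its hydrogens is H9.

What do the two have in common? On the product side of both stands formaldehyde, `[CH2:7]=O`. In both, C2-C7 breaks and a hydrogen sits on C7 in a new bond.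

Where does that hydrogen come from? That is the fork. In channel 1, N9-H9 breaks, C7-H9 forms and C2-N9 rises to a double bond. The product beside formaldehyde is `[H]/[N:9]=[C:2](/C)O`. In channel 2, C5-H5 breaks, C7-H5 forms and C2-C5 rises to a double bond. Here the product beside formaldehyde is `[CH2:5]=[C:2](N)O`. At the transition state the reacting atoms form a ring of four atoms in each channel: N9, C2, C7 and H9 in channel 1, and C5, C2, C7 and H5 in channel 2.

What would one expect from the drawings alone? The forecaster reasoned that a nitrogen-hydrogen bond would be weaker and more polar than a methyl carbon-hydrogen bond. It thought that the nitrogen lone pair would help to build the new carbon-nitrogen double bond. The methyl carbon-hydrogen bond was thought to be stronger and nonpolar, with no lone pair to assist. The forecaster judged that the carbon-carbon double bond of the other product would stabilise less than the carbon-nitrogen double bond. The forecaster expected that channel 1 would have the lower barrier by a clear gap.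

The level is B3LYP-D3/TZVP in the gas phase and the energies are given in electronic energy, unless something else is named; a barrier is counted from the reactant as the data set optimised it on its own. The energies are the RGD1 data set's own, at B3LYP-D3/TZVP; the set assigned each saddle point to its reaction with a trained classifier and reports no path followed from any of them at a DFT level; bond orders and charges are ours, at B3LYP-D3(BJ)/def2-SVP on the data set's geometries. The blind forecast that channel 1 would have the lower barrier does not hold: the barrier in electronic energy at B3LYP-D3/TZVP in the gas phase (above the reactant as the data set optimised it on its own) on channel 2, 71.8 kcal/mol, is lower than that on channel 1, 81.2 kcal/mol. On the size of the difference, the blind forecast of 12.0 kcal/mol for the gap by which channel 1 would lie below the other, both barriers taken in electronic energy at B3LYP-D3/TZVP in the gas phase (above the reactant as the data set optimised it on its own), came out 21.4 kcal/mol too large.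

Now for the saddle points themselves, one at a time. What does channel 1 look like there? The optimised structure has 1.25 Å for C7-H9 and 1.50 Å for N9-H9 and 1.73 Å for C2-C7 at the transition state of channel 1. How far has each bond to the moving hydrogen changed? By bond order is meant the Wiberg bond order in the IAO basis, at B3LYP-D3(BJ)/def2-SVP on the data set's geometries. C7-H9 has made 61% of its change in bond order at the transition state of channel 1, and N9-H9 has made 69% of its change in bond order. Next, the carbon-carbon bond that breaks in this channel: at the transition state of channel 1, C7-H9 is further along than C2-C7, and at the transition state of channel 1, N9-H9 is further along than C2-C7.

Turn to channel 2 and ask the same questions. In the calculation, the transition state has 1.23 Å for C7-H5 and 1.60 Å for C5-H5 and 1.73 Å for C2-C7 at the transition state of channel 2. For the bonds to H5, C7-H5 has made 66% of its change in bond order, and C5-H5 has made 73% of its change in bond order. And for C2-C7 in this channel: at the transition state of channel 2, C7-H5 is further along than C2-C7, and C5-H5 is further along than C2-C7 at the transition state of channel 2.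

What can you say of the outcome? Put the two barriers side by side: the barrier in electronic energy at B3LYP-D3/TZVP in the gas phase (above the reactant as the data set optimised it on its own) of channel 2 lies 9.4 kcal/mol below that of channel 1. No winner is named among these channels: the data set holds further channels from this reactant that are not told here.

Now the two product sides. The reaction energy in electronic energy at B3LYP-D3/TZVP in the gas phase (between the molecules of the two sides, each as the data set optimised it on its own) on channel 1, 11.7 kcal/mol, is lower than that on channel 2, 25.5 kcal/mol.

And the two saddle points, set next to each other? The two channels are about the same in the C2-C7 distance and the share of its change in bond order that C2-C7 has made, all at the transition state. The transition state is central in both channels.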